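In `C[C:4](=[CH2:6])[C:7](Cl)=[CH2:1].FC(F)[CH:8]=[O:9]>>C[C:4]1=[C:7](Cl)[CH2:1][O:9][C@@H:8](C(F)F)[CH2:6]1` the diene carries a methyl group on C4 and a chloro group on C7, and the aldehyde `[O:9]=[CH:8]C(F)F` carries a difluoromethyl group on its carbonyl carbon C8. C6-C8 forms between the methylene end next to C4 and the carbonyl carbon, and C1-O9 forms between the methylene end next to C7 and the carbonyl oxygen. The reacting atoms C1, C7, C4, C6, C8 and O9 make up a ring of six atoms at the transition state. C8-O9 drops to a single bond, C6-C4 and C7-C1 drop to single bonds, and C4-C7 rises to a double bond. The product of the chloro member is `CC1=C(Cl)CO[C@@H](C(F)F)C1`, with the chloro and methyl groups on the two carbons of the ring double bond.

Four further dienes differ from this one only in the group on C7: `[CH2:6]=[C:4](C)[C:7](=[CH2:1])C(=O)OC` with a methoxycarbonyl group, `[CH2:6]=[C:4](C)[C:7](=[CH2:1])CC` with an ethyl group, `[CH2:6]=[C:4](C)[C:7](=[CH2:1])OC` with a methoxy group and `[CH2:6]=[C:4](C)[C:7](=[CH2:1])F` with a fluoro group. The varied group stands one bond from C1, the atom that takes up O9, and two bonds from C6, the atom that takes up C8. By the atom joined to C7 the members fall into three sets: carbon in the methoxycarbonyl and ethyl members, oxygen in the methoxy member, and a halogen in the chloro and fluoro members.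

The forecaster reasoned that the electron richness of the diene would govern the barrier, because the aldehyde should be electron-poor. It reasoned that a group on C7 would act mainly through inductive effects and the overall orbital energy of the diene. The forecaster expected that the ethyl member would have the lowest barrier, because a mild donor should bring no inductive withdrawal. The forecaster expected that the methoxy member would come second. It reasoned that the methoxy group would raise the occupied orbital energy strongly but that its polarising effect and inductive withdrawal at C7 would cost something. The forecaster reasoned that the chloro group would raise the barrier further, and that the fluoro group would raise it again through stronger withdrawal. The forecaster expected that the methoxycarbonyl member would have the highest barrier, because its group should make the diene electron-poor towards an aldehyde of the same demand.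

For the computed barriers, the level is ωB97M-V/def2-TZVP//B3LYP-D3(BJ)/def2-SVP in the gas phase, the energies are given in electronic energy and a barrier is counted from the separated molecules, unless something else is named. The blind forecast that the barriers would rise in the order the ethyl member, the methoxy member, the chloro member, the fluoro member and the methoxycarbonyl member does not hold: in rising order of the barrier in electronic energy above the separated molecules at ωB97M-V/def2-TZVP//B3LYP-D3(BJ)/def2-SVP in the gas phase: the methoxycarbonyl member, 15.2 kcal/mol; the ethyl member, 18.8 kcal/mol, and the chloro member, 19.2 kcal/mol, about the same; the fluoro member, 21.2 kcal/mol, and the methoxy member, 21.4 kcal/mol, about the same. Across the series the calculation gives a range of 6.2 kcal/mol between the lowest and the highest value of the barrier in electronic energy above the separated molecules at ωB97M-V/def2-TZVP//B3LYP-D3(BJ)/def2-SVP in the gas phase in the series.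

Now the reaction energies. In rising order of the reaction energy in electronic energy between the separate, relaxed molecules of the two sides at ωB97M-V/def2-TZVP//B3LYP-D3(BJ)/def2-SVP in the gas phase: the methoxycarbonyl member, -38.4 kcal/mol; the chloro member, -36.0 kcal/mol, and the ethyl member, -35.2 kcal/mol, about the same; the fluoro member, -32.9 kcal/mol; the methoxy member, -29.8 kcal/mol. Does the reaction energy go along with the barrier here?

Among the five members, in every pair that differs in both, the lower barrier in electronic energy above the separated molecules at ωB97M-V/def2-TZVP//B3LYP-D3(BJ)/def2-SVP in the gas phase goes with the lower reaction energy between the separate, relaxed molecules of the two sides.

The next quantity is the progress of the forming bonds at the transition state. The bond orders are of Wiberg's kind, in the IAO basis, at B3LYP-D3(BJ)/def2-SVP. C6-C8 has covered 46% of the way to its product bond order at the transition state of the chloro member, and C6-C8 has covered 41% of the way to its product bond order at the transition state of the methoxycarbonyl member. C6-C8 has covered 46% of the way to its product bond order at the transition state of the ethyl member, while C6-C8 has covered 52% of the way to its product bond order at the transition state of the methoxy member. C6-C8 has covered 49% of the way to its product bond order at the transition state of the fluoro member. Does the share of C6-C8 at the transition state go along with the barrier here?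

Among the five members, in every pair that differs in both, the lower barrier in electronic energy above the separated molecules at ωB97M-V/def2-TZVP//B3LYP-D3(BJ)/def2-SVP in the gas phase goes with the smaller share of its change in bond order that C6-C8 has made at the transition state; in four further pairs the barrier differs though that share does not.

The other forming bond is C1-O9. C1-O9 has covered 30% of the way to its product bond order at the transition state of the methoxy member, and at the transition state of the methoxy member, C6-C8 is further along than C1-O9. C1-O9 has covered 32% of the way to its product bond order at the transition state of the fluoro member, and at the transition state of the fluoro member, C1-O9 is less advanced than C6-C8.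

How evenly do the two forming bonds change? The calculation has a synchronicity of 0.83 at the transition state of the chloro member and a synchronicity of 0.87 at the transition state of the methoxycarbonyl member. Beside them stand a synchronicity of 0.80 at the transition state of the ethyl member and a synchronicity of 0.73 at the transition state of the methoxy member, and then a synchronicity of 0.79 at the transition state of the fluoro member. On the position along the path, the transition state of the chloro member is early, the transition state of the methoxycarbonyl member is early, and the transition state of the ethyl member is early. For the two remaining dienes, the transition state of the methoxy member is central, and the transition state of the fluoro member is central.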